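In `C[Si](C)(C)/[CH:3]=[CH:4]/[CH2:6][B:5](Cl)Cl` boron B5, with its two chlorines, sits on C6, and a trimethylsilyl group sits on C3 at the other end of the double bond. In `C/[CH:3]=[CH:4]/[CH2:6][B:5](Cl)Cl` a methyl group holds that same place on C3, and nothing else is different. The reaction as drawn is `C[Si](C)(C)/[CH:3]=[CH:4]/[CH2:6][B:5](Cl)Cl>>C[Si](C)(C)[C@H:3]([CH:4]=[CH2:6])[B:5](Cl)Cl`. Boron moves from one end of the three-carbon chain to the other: B5-C3 forms, B5-C6 breaks, C6-C4 rises to a double bond and C4-C3 drops to a single bond. The group that varies stands on an atom that gains a bond.

The forecaster pictured the boron as the electrophile and C3 as a carbon that would carry partial negative charge at the transition state. The forecaster expected a methyl group there to be mildly unfavourable for that charge. The forecaster reasoned that silicon would take up density from C3 into its low-lying antibonding orbitals. The chlorines on boron would have to pass near the silyl group, and the forecaster judged that this would offset part of the gain. The forecaster concluded that the trimethylsilyl member would have the lower barrier. The forecaster guessed the size of the gap too.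

Barriers are counted from the reactant at its lowest located minimum; unless something else is named they are given in electronic energy, in the gas phase, at ωB97M-V/def2-TZVP//B3LYP-D3(BJ)/def2-SVP. The blind forecast that the trimethylsilyl member would have the lower barrier holds: the barrier in electronic energy above the reactant at its lowest located minimum at ωB97M-V/def2-TZVP//B3LYP-D3(BJ)/def2-SVP in the gas phase for the methyl member, 21.4 kcal/mol, is higher than that for the trimethylsilyl member, 19.0 kcal/mol. On the size of the gap, the blind forecast of 2.0 kcal/mol for the gap by which the trimethylsilyl member would lie below the other, both barriers taken in electronic energy above the reactant at its lowest located minimum at ωB97M-V/def2-TZVP//B3LYP-D3(BJ)/def2-SVP in the gas phase, came out 0.4 kcal/mol too small, which counts as a hit. In the calculation, the barrier in electronic energy above the reactant at its lowest located minimum at ωB97M-V/def2-TZVP//B3LYP-D3(BJ)/def2-SVP in the gas phase of the methyl member lies 2.4 kcal/mol above that of the trimethylsilyl member.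

Now the two transition states. Charges are IAO charges and bond orders are Wiberg bond orders in the IAO basis, at B3LYP-D3(BJ)/def2-SVP. The group sits on C3, and B5-C3 is the new bond at that carbon, with B5-C6 as the bond that is lost. At the transition state of the trimethylsilyl member, B5-C3 is further along than B5-C6, and B5-C3 is further along than B5-C6 at the transition state of the methyl member. Along the path, the transition state is central in both members. Across the other measures, the two members are about the same in the mean share of their change in bond order that the two forming and breaking bonds have made, the charge on B5, the charge on C6 and the synchronicity, all at the transition state. Turning to C3 itself, the charge on C3 at the transition state of the trimethylsilyl member, -0.47 e, is more negative than that at the transition state of the methyl member, -0.17 e.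

What does the step end with? Each product carries boron and the varied group on C3, with the double bond now between C4 and C6, as in `C=C[C@H](B(Cl)Cl)[Si](C)(C)C` and `C=C[C@H](C)B(Cl)Cl`. For the overall step, the reaction energy in electronic energy between the separate, relaxed molecules of the two sides at ωB97M-V/def2-TZVP//B3LYP-D3(BJ)/def2-SVP in the gas phase for the trimethylsilyl member, -4.9 kcal/mol, is lower than that for the methyl member, 2.8 kcal/mol. For comparison, the barrier in electronic energy above the reactant at its lowest located minimum at B3LYP-D3(BJ)/def2-SVP in the gas phase for the methyl member, 24.4 kcal/mol, is higher than that for the trimethylsilyl member, 21.2 kcal/mol.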